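A: Start with the drawn reactant, `F[c:10]1[cH:3][cH:2][cH:11][c:6]([O:7][CH2:4][CH:12]=[CH2:13])[cH:1]1`. A benzene ring carries an allyloxy group on C6 and a fluorine on C10. C1 is the ring carbon between those two positions, and it bears a hydrogen.

B: And the allyl chain?

A: O7 is bonded to the methylene C4, then comes C12, then the terminal methylene C13. In the product `F[C:10]1=[CH:3][CH:2]=[CH:11][C:6](=[O:7])[C@@H:1]1[CH2:13][CH:12]=[CH2:4]` the chain hangs on C1 through C13, and C4 has become the free alkene end.

B: So which bonds must change?

A: C1-C13 forms. O7-C4 breaks. C6-O7 rises to a double bond, giving a ketone in the ring. C4-C12 rises to a double bond, and C12-C13 drops to a single bond. C1 ends as a tetrahedral carbon with the allyl group and its hydrogen.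

B: Count the ring of reacting atoms for me.

A: C1, C6, O7, C4, C12, C13: six atoms. The calculation finds that ring as a chair at the transition state.

B: What would one expect from the structures alone?

A: The forecaster reasoned that the ring gives up its benzene character in this step, so the climb should cost more than in an open-chain analogue. It thought that the fluorine next to C1 could pull density from that carbon, and that lone-pair donation would partly offset this. The forecaster argued that oxygen leaves readily and that the growing carbonyl group would be stabilised, so the ether bond should change ahead of the carbon-carbon bond. The forecaster judged that the dienone would lie above the reactant, so the saddle should come late. It expected a single saddle with no plateau on the way.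

B: Before any numbers, the conventions.

A: For the path, energies are given in electronic energy at B3LYP-D3(BJ)/def2-SVP in the gas phase, unless something else is named, and a barrier is counted from the minimum at the reactant end of the path. For the bonds, the bond orders are of Wiberg's kind, in the IAO basis and the charges are IAO charges.

B: Then look at the two end bonds of the six-membered ring near the reactant end. Where do C13 and C1 stand, and is the ether bond still there?

A: The calculation gives that at 2% of the stretch of the path in which the bonds change the electronic energy at B3LYP-D3(BJ)/def2-SVP in the gas phase is 12.9 kcal/mol above the minimum at the reactant end of the path, with C1-C13 at 2.62 Å (bond order 0.04), O7-C4 at 1.48 Å (0.88).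

B: Now the top. Where on the path does it come?

A: On its position: the blind forecast that the transition state would be late does not hold: judged by how far the bond changes have come, the transition state is central.

B: And how high is it?

A: The calculation gives a 33.5 kcal/mol barrier in electronic energy above the minimum at the reactant end of the path at B3LYP-D3(BJ)/def2-SVP in the gas phase. With the second functional on the same geometry it gives a 39.3 kcal/mol barrier in electronic energy above the minimum at the reactant end of the path at ωB97M-V/def2-TZVP//B3LYP-D3(BJ)/def2-SVP in the gas phase.

B: How did the guessed height compare?

A: On the height: the blind forecast of 33.0 kcal/mol for the barrier in electronic energy above the minimum at the reactant end of the path at B3LYP-D3(BJ)/def2-SVP in the gas phase came out 0.5 kcal/mol too low, which counts as a hit.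

B: Do the two end bonds change as a pair or in sequence?

A: On the sequence: the blind forecast that O7-C4 would change before C1-C13 along the path holds: along the path O7-C4 changes before C1-C13.

B: Is there any pause between them?

A: On the shape of the path: the forecast that the path would run in one stage holds: along the path the bonds change in one stage.

B: Then finish at the product end. What to look at there is the same pair of bonds, the contact at C1 and the gap between oxygen and its former methylene.

A: There the calculation gives that at 96% of the stretch of the path in which the bonds change the electronic energy at B3LYP-D3(BJ)/def2-SVP in the gas phase is 18.9 kcal/mol above the minimum at the reactant end of the path, with C1-C13 at 1.67 Å (bond order 0.86), O7-C4 at 2.46 Å (0.05).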